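The forecaster could see the drawn structures, the bonds that change, the level and the medium. It could see no number of the calculation. The reaction as drawn is `COC(=O)[C:8]1=[C:10](c2ccc(Br)cc2)[N:4](C)[C:3](=[O:6])[C:5]1=[O:9]>>COC(=O)[C:8](/[C:10](c1ccc(Br)cc1)=[N:4]/C)=[C:5]=[O:9].[C-:3]#[O+:6]`.

The step drawn here, read from left to right, is a loss of carbon monoxide from a pyrrole-2,3-dione to an imidoylketene.

What do the structures show? The ring of the reactant has five atoms: C3, C5, C8, C10 and N4. C3 carries O6 and C5 carries O9, two carbonyl groups side by side. The methyl group sits on N4, the ester group on C8 and the bromophenyl group on C10. Both bonds that break end at C3: N4-C3 and C3-C5. C3 leaves with O6 as carbon monoxide. C3-O6 rises to a triple bond, while in the open chain N4-C10 rises to a double bond, C8-C10 drops to a single bond and C5-C8 rises to a double bond. C5 keeps O9 and becomes the central carbon of the ketene.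

How should the two breaking bonds behave? The forecaster reasoned that a bond between two carbonyl carbons should be intrinsically weak. It expected C3-C5 to be well on the way to breaking at the transition state. The forecaster thought of N4-C3 as an amide bond that should resist stretching until the leaving carbon was nearly free. It expected that bond to be only mildly elongated.

What should the transition state look like as a whole? The forecaster expected it to be central when both bonds were considered together.

How high should the barrier be? The forecaster reasoned that rings of this kind should need appreciable heating to lose carbon monoxide, and it guessed its barrier from that.

Now the calculation, and first the energies. Energies are given in electronic energy at M06-2X/def2-TZVP//B3LYP-D3(BJ)/def2-SVP in the gas phase, unless something else is named, and a barrier is counted from the reactant at its lowest located minimum. The step as drawn has a reaction energy in electronic energy between the separate, relaxed molecules of the two sides at M06-2X/def2-TZVP//B3LYP-D3(BJ)/def2-SVP in the gas phase that comes to 29.0 kcal/mol.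

How high is the climb? The path crosses a barrier in electronic energy above the reactant at its lowest located minimum at M06-2X/def2-TZVP//B3LYP-D3(BJ)/def2-SVP in the gas phase that comes to 42.6 kcal/mol. The blind forecast of 36.0 kcal/mol for the barrier in electronic energy above the reactant at its lowest located minimum at M06-2X/def2-TZVP//B3LYP-D3(BJ)/def2-SVP in the gas phase was 6.6 kcal/mol too low.

Which motion carries the molecule over the saddle? The optimised structure has a single imaginary frequency of 206i cm-1. Of the stretching of the two breaking bonds in the imaginary mode, N4-C3 makes up 39%. Of the stretching of the two breaking bonds in the imaginary mode, C3-C5 makes up 61%.

What are the distances at C3? The calculation sets N4-C3 at 1.40 Å at the reactant end of the path against N4-C3 at 2.11 Å at the transition state. The forecast of 1.60 Å for N4-C3 was 0.51 Å too short.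

The other bond at C3 runs from C3-C5 at 1.56 Å at the reactant end of the path to C3-C5 at 2.27 Å at the transition state. The forecast of 2.05 Å for C3-C5 was 0.22 Å too short.

How far has the step come? Bond orders are Wiberg bond orders in the IAO basis and charges are IAO charges, at B3LYP-D3(BJ)/def2-SVP. The breaking bonds stand at N4-C3 with a bond order of 0.30 at the transition state and C3-C5 with a bond order of 0.24. Elsewhere in the ring stand N4-C10 with a bond order of 1.71, C5-C8 with a bond order of 1.42 and C8-C10 with a bond order of 1.08. The two carbonyl groups have C3-O6 with a bond order of 2.34 and C5-O9 with a bond order of 2.04. Along the path the bonds change in one stage. The two breaking bonds have made 73% of their change in bond order on average at the transition state, with a synchronicity of 1.00 at the transition state. The blind forecast that the transition state would be central does not hold: the saddle point is late.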